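The forecaster's first thought went to the ring with four nitrogens in this drawing: `[c:3]1(-c2ccc(C(N[C@H](CC(=O)O)C(N[C@H](C(=O)OC(C)C)CC)=O)=O)cc2)[n:10][n:8][c:2](C)[n:4][n:9]1.[C@H]12CC[C@@H]([CH:6]=[CH:7]2)C1>>[N:8]1[C@@:2]2(C)[C@@H:6]3[C@H:7]([C@:3]([N:10]=1)(c1ccc(cc1)C(N[C@H](CC(O)=O)C(=O)N[C@@H](CC)C(=O)OC(C)C)=O)[N:9]=[N:4]2)[C@H]1CC[C@@H]3C1`. The forecaster reasoned that those nitrogens should give the ring of the substrate a very low-lying empty orbital.

As drawn, the step is a cycloaddition of an alkene to a tetrazine, as far as the bicycle that still holds nitrogen.

Two carbon-carbon bonds form, C3-C7 and C2-C6. In the substrate, C3 carries the aryl ring and C2 the methyl group. In the product, C7-C6 becomes a single bond, N9-N4 and N8-N10 rise to double bonds, and C3-N9, C3-N10, N4-C2 and C2-N8 drop to single bonds.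

The forecaster thought that the para amide on the aryl ring should lower the empty orbital slightly further. It expected the norbornene to bring a relatively high-lying filled orbital. Against this, both partners would have to distort, and the methyl group should donate slightly and make C2 a little less electrophilic. The forecaster weighed these terms and guessed a value for the barrier.

The forecaster expected both forming bonds to be long at the transition state. It reasoned that conjugation between the aryl ring and the tetrazine should resist pyramidalization at C3. It thought that the small methyl group should let C2 pyramidalize more easily. The forecaster concluded that C2-C6 should be a little shorter than C3-C7. It expected the greater electrophilicity of the aryl-bearing carbon to offset part of that difference.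

Now the calculation. The neural network potential OrbMol v2 provided both energies and geometries. The potential was built to copy ωB97M-V with def2-TZVPD. Geometries and energies both carry a correction from a small network taught on like steps at the potential's target DFT level. The measure is gas-phase electronic energy, from the isolated molecules.

The reactants face an 8.3 kcal/mol barrier. The blind guess of 10.0 kcal/mol for the barrier proved 1.7 kcal/mol too high. Between the two sides of the step, the calculation returns a reaction energy that comes to -29.5 kcal/mol between the isolated, relaxed molecules of the two sides. The barrier belongs to one initial conformer.

Next comes the electronic picture of the saddle point. GFN2-xTB supplied both the charges and the Wiberg bond orders. The substrate has taken up electron density at the saddle point, and the norbornene has given up electron density at the saddle point. In the part that comes from the norbornene, the structure shows C7-C6 with a bond order of 1.52 at the saddle. The carbon-nitrogen bonds at C3 appear as C3-N9 with a bond order of 1.22 and C3-N10 with a bond order of 1.26. Those at C2 appear as N4-C2 with a bond order of 1.22 and C2-N8 with a bond order of 1.25. The two nitrogen-nitrogen bonds of the ring show N9-N4 with a bond order of 1.56 and N8-N10 with a bond order of 1.51. The new carbon-carbon bonds carry C3-C7 with a bond order of 0.26 and C2-C6 with a bond order of 0.30.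

The remaining question is one of distances. For reference, the two new bonds measure a C3-C7 distance of 1.56 Å at the product end of the path and a C2-C6 distance of 1.55 Å at the product end.

The optimised transition state has C3-C7 of length 2.20 Å at the saddle point. The guess of 2.25 Å for C3-C7 ended up 0.05 Å too long. The bond at the methyl-bearing carbon comes in with C2-C6 at 2.15 Å in the transition structure. The guess of 2.19 Å for C2-C6 proved 0.04 Å too long.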